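Student: In this rearrangement the carboxyl group seems to hop across three carbons. How does that run, and how high is the climb?

Look at the drawing before anything else. The reactant is `C/[C:5](N)=[C:1](/N)[CH2:4][C:2](=O)O`. C5 carries a methyl group and an amino group and is joined by a double bond to C1. C1 carries the second amino group and the methylene carbon C4. On C4 hangs C2, the carbon of the carboxylic acid group. The product is `C[C:5](N)([C:2](=O)O)[C:1](N)=[CH2:4]`. There C2 sits on C5, which now has four single bonds, and C4 has become the end of a double bond to C1.

The changes can be read off directly. C2-C5 forms. C4-C2 breaks. C4-C1 rises to a double bond, and C1-C5 drops to a single bond. At the transition state the reacting atoms C1, C4, C2 and C5 form a ring of four atoms.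

What would somebody say who had only these drawings? The forecaster reasoned that the migrating carbon would have to be partly bonded to two carbons that are not neighbours, with poor overlap. It thought that the two amino groups would let the three-carbon unit carry positive charge, and that the carboxyl carbon would carry the matching negative charge. The forecaster concluded that this polarisation should bring the cost down somewhat, and that the barrier would still be high. The forecaster argued that the departing end would be stabilised like a cation, so that C4-C2 should loosen before C2-C5 got going. It judged reactant and product to be alike in build, so the transition state should be central. With one saddle and no intermediate, the path was expected to run in one stage.

Now the calculation, and two conventions come ahead of it. On energies: unless something else is named, an energy here is an electronic energy at B3LYP-D3(BJ)/def2-SVP in the gas phase, and a barrier is counted from the minimum at the reactant end of the path. On bonding: by bond order is meant the Wiberg bond order in the IAO basis, by charge the IAO charge.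

Walk the path from the reactant end, keeping both bonds of C2 in view. On the way up, at 27% of the stretch of the path in which the bonds change the electronic energy at B3LYP-D3(BJ)/def2-SVP in the gas phase is 43.3 kcal/mol above the minimum at the reactant end of the path, with C2-C5 at 2.02 Å (bond order 0.29), C4-C2 at 1.55 Å (0.92).

The next thing to ask is where the top lies and how high it is. For the top the calculation yields a barrier in electronic energy above the minimum at the reactant end of the path at B3LYP-D3(BJ)/def2-SVP in the gas phase that comes to 53.9 kcal/mol. A second level on the same geometry has a barrier in electronic energy above the minimum at the reactant end of the path at ωB97M-V/def2-TZVP//B3LYP-D3(BJ)/def2-SVP in the gas phase that comes to 52.6 kcal/mol. As to the height, the blind forecast of 38.0 kcal/mol for the barrier in electronic energy above the minimum at the reactant end of the path at B3LYP-D3(BJ)/def2-SVP in the gas phase came out 15.9 kcal/mol too low. Regarding the place of the saddle point, the blind forecast that the transition state would be central holds: judged by how far the bond changes have come, the transition state is central.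

Beyond the top, look again at the same two bonds of C2. On the product side, at 73% of the stretch of the path in which the bonds change the electronic energy at B3LYP-D3(BJ)/def2-SVP in the gas phase is 44.4 kcal/mol above the minimum at the reactant end of the path, with C2-C5 at 1.60 Å (bond order 0.84), C4-C2 at 1.97 Å (0.35).

That leaves the questions of sequence and of the form of the path. For the two bonds of C2, the blind forecast that C4-C2 would change before C2-C5 along the path does not hold: along the path C2-C5 changes before C4-C2. The forecast that the path would run in one stage holds: along the path the bonds change in one stage.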